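In `c1(ccc(cc1)NC(N[C@H](C(N(C[CH:8]=[CH2:5])c1cnn([c:2]1)C(C)C)=O)C1CCCC1)=O)Br>>C1CCC([C@H](NC(=O)Nc2ccc(Br)cc2)C(=O)N2C[CH:8][CH2:5][c:2]3n(ncc23)C(C)C)C1`, C2 is the pyrazole carbon that carries the radical, and it sits between the nitrogen bearing the isopropyl group and the ring carbon bearing the amide nitrogen. That amide nitrogen also carries the allyl group, whose methylene terminus is C5 and whose inner alkene carbon is C8. What happens here is a closure of a six-membered ring by an aryl radical on an allyl group. C5-C2 forms as the new bond, and C5-C8 becomes single. In the product the radical centre is C8, inside the new ring.

From these structures the forecaster reasoned that an aryl-type sigma radical would be very reactive. It argued that the ring nitrogens would make this one somewhat more electrophilic, which would suit attack on a terminal alkene. The forecaster expected the short tether to add a cost, because the alkene would have to twist to bring C5 up to the radical lobe. Such a closure should therefore cost more than a simple intermolecular addition. The forecaster expected an early transition state with a long forming bond. It reasoned that the ring constraint would pull that bond slightly shorter than in the open intermolecular case.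

In the reactant, the calculation finds C5-C8 at 1.32 Å at the reactant end. The optimised transition state shows a C5-C2 distance of 2.36 Å at the saddle point beside C5-C8 measuring 1.35 Å at the transition state. The forecast of 2.30 Å for C5-C2 turned out 0.06 Å too short.

Next comes the height of the climb. The origin of both geometries and energies is OrbMol v2 (a neural network potential). The measure is gas-phase electronic energy, from the path's first minimum. The closure faces a 3.4 kcal/mol barrier. The blind guess of 8.0 kcal/mol for the barrier proved 4.6 kcal/mol too high. A single starting conformer lies behind the barrier.

The product has C5-C2 measuring 1.49 Å at the product end of the path alongside C5-C8 at 1.49 Å at the path's end. The energy balance of the closure is a -42.7 kcal/mol reaction energy, between the two end minima. The potential approximates ωB97M-V/def2-TZVPD.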